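`O=[S:7]1(=O)[CH2:4][CH:6]=[CH:3][C@H:2]1F>>O=[S:7]=O.F/[CH:2]=[CH:3]\[CH:6]=[CH2:4]`

`O=[S:7]1(=O)[CH2:4][CH:6]=[CH:3][C@H:2]1c1ccc(F)cc1>>O=[S:7]=O.Fc1ccc(/[CH:2]=[CH:3]\[CH:6]=[CH2:4])cc1`

Each of the two reactions drawn here, read from left to right, is a cheletropic loss of sulfur dioxide from a 3-sulfolene to a diene.

The same ring and the same bond changes belong to both reactions. Each reactant is a five-membered ring that holds one sulfur atom and four carbon atoms. Around the ring the sequence runs S7, C4, C6, C3, C2 and back to S7. S7 carries two doubly bonded oxygen atoms, C4 is a methylene carbon, and C6 and C3 share the ring's double bond. C2 is a stereocentre bearing one hydrogen atom. Two bonds break, C4-S7 and C2-S7, and no bond forms between atoms that were unbonded in the reactant. C4-C6 rises to a double bond, C3-C2 rises to a double bond, and C6-C3 drops to a single bond. The one group that is changed sits directly on C2, an atom that loses a bond to S7. The fluoro member has a fluorine atom on C2; the 4-fluorophenyl member has a benzene ring there, with its fluorine para to the ring carbon bonded to C2. The products are sulfur dioxide, which contains S7 and its two oxygen atoms, and an open-chain diene. In the diene, C4 is a terminal methylene carbon and C2 is the opposite chain end, still carrying the group. As drawn, that group and C6 stand cis across the C3-C2 double bond.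

A barrier means, for both members, the height above the reactant at its lowest located minimum; the kind of energy and the medium stay the same throughout: electronic energy, in the gas phase; a gap is called only where it is larger than 1.0 kcal/mol; the geometries come from B3LYP-D3(BJ)/def2-SVP for both levels.

At B3LYP/def2-SVP one finds a barrier of 17.2 kcal/mol for the fluoro member and of 19.9 kcal/mol for the 4-fluorophenyl member: the two lie 2.7 kcal/mol apart, and the fluoro member has the lower barrier.

The fluoro member's barrier stands at 17.5 kcal/mol and the 4-fluorophenyl member's at 19.2 kcal/mol at B3LYP-D3(BJ)/def2-SVP; the gap is 1.7 kcal/mol, and the lower barrier is the fluoro member's.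

With the change of level the fluoro member's barrier moves by +0.3 kcal/mol and the 4-fluorophenyl member's by -0.7 kcal/mol; the gap between the two, counted as the 4-fluorophenyl member's barrier less the fluoro member's, changes from +2.7 kcal/mol to +1.7 kcal/mol, by 1.0 kcal/mol.

For the 397 pairs counted in this class, which 293 reactions make up, the median size of a barrier's move is 0.7 kcal/mol, that of a gap's move 0.5 kcal/mol; 1.1 kcal/mol or less holds for eight of ten gaps; the order that is called at B3LYP/def2-SVP, in 246 pairs, stands at B3LYP-D3(BJ)/def2-SVP in 192, is turned round in none and is too close to call in 54; this pair is one of those counted.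

For a further pair of this class, the estimate of the gap at B3LYP-D3(BJ)/def2-SVP is the gap at B3LYP/def2-SVP, to within 1.1 kcal/mol in eight cases of ten; against a gap's 0.5 kcal/mol, a barrier's own median move is 0.7 kcal/mol: more, but not twice as much; these numbers are on the change of level alone, not on how true either level is.

With 1.0 kcal/mol, the move of this pair's gap lies within the 1.1 kcal/mol that eight of ten keep; the pair's order holds: the fluoro member has the lower barrier at B3LYP/def2-SVP and at B3LYP-D3(BJ)/def2-SVP.

How often such an estimate holds was counted on some computed cases of the class; for further cases it may hold less often.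

With the geometries unchanged, a better level, ωB97M-V/def2-TZVP, gives barriers of 31.9 kcal/mol for the fluoro member and 34.5 kcal/mol for the 4-fluorophenyl member.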